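Let us begin with the bonds, and you can read them straight off the drawing. The reactant is `C=[C:4](N)/[C:9](=[CH:3]/C)[NH2:8]`, a chain in which C9 is bonded to C3, to C4 and to the amino nitrogen N8. In channel 1, C4-C3 forms and C9-C4 breaks. What does that do to the skeleton? The carbon C4, with its amino group and its methylene group, sits on C9 in the reactant and on C3 in the product, and C9 is left with two neighbours only, C3 and N8. The product is drawn as `C=[C:4](N)[CH:3](C)[C-:9]=[NH2+:8]`, with a formal negative charge on C9 and a formal positive charge on N8. At the transition state C3, C4 and C9 form a ring of three atoms, and N8 lies outside that ring.

Now look at the same reactant with the labels of channel 2: `C/[CH:3]=[C:9](\N)[C:4](N)=[CH2:7]`. Here one bond forms, C3-C7, and none breaks. C7 is the methylene carbon on C4, and C3 is the carbon that bears the methyl group. Joining them closes a ring, and the product `C[CH:3]1[CH2:7][C:4](N)=[C:9]1N` is a four-membered carbocycle. In that drawing C9-C3 drops to a single bond, C4-C7 drops to a single bond, and C9-C4 rises to a double bond. At the transition state the reacting atoms C3, C9, C4 and C7 form a ring of four atoms.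

That is the fork. What do you want to know next? How far has each bond come at its saddle point, how high does each saddle point stand, and what does each product side come to?

Take the bonds as the opening question, and note what is being counted: the bond orders are of Wiberg's kind, in the IAO basis, at B3LYP-D3(BJ)/def2-SVP on the data set's geometries. In the three-atom ring, C4-C3 has made 54% of its change in bond order at the transition state of channel 1, and C9-C4 has made 40% of its change in bond order. As a single figure for the pair, the two forming and breaking bonds have made 47% of their change in bond order on average. The same saddle point shows a synchronicity of 0.86 at the transition state of channel 1. And the ring closure? There C3-C7 has made 60% of its change in bond order at the transition state of channel 2.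

Now the energies, and you need the convention before any number: energies are given in electronic energy at B3LYP-D3/TZVP in the gas phase, unless something else is named, and a barrier is counted from the reactant as the data set optimised it on its own. The energies are the RGD1 data set's own, at B3LYP-D3/TZVP; the set assigned each saddle point to its reaction with a trained classifier and reports no path followed from any of them at a DFT level; bond orders and charges are ours, at B3LYP-D3(BJ)/def2-SVP on the data set's geometries.

How high are the two barriers? In the calculation, from channel 1 to channel 2 the barrier in electronic energy at B3LYP-D3/TZVP in the gas phase (above the reactant as the data set optimised it on its own) goes down by 29.9 kcal/mol, from 71.3 kcal/mol to 41.4 kcal/mol. The verdict on the fork is this: channel 2 has the lower barrier of the two channels told here.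

What sets the two saddle points apart? Ask one thing at a time. Where does each one sit between its reactant and its product? By the bond orders, the transition state of channel 1 is central, whereas the transition state of channel 2 is late. And the two product sides, the open chain with its formal charges and the four-membered carbocycle? On that, the reaction energy in electronic energy at B3LYP-D3/TZVP in the gas phase (between the molecules of the two sides, each as the data set optimised it on its own) on channel 2, 12.6 kcal/mol, is lower than that on channel 1, 35.5 kcal/mol.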